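Which bonds form and which break in these two reactions, and how do the two compare once the calculation has gone through them?

Let us set both down, the first reaction as `C[CH:1]([CH:2]=O)[CH:7](O)[CH2:3]O>>C/[CH:1]=[CH:7]\O.O=[CH:2][CH2:3]O` and the second reaction as `C[O:11][C@H:10](CCO)[CH3:8]>>C[O+:11]=[C-:10]CCO.[CH4:8]`.

Begin with the bonds of the first reaction. C3-C2 forms, and C7-C3 and C1-C2 break. C7-C1 rises to a double bond, which the drawn enol shows. Now the bonds of the second reaction. C8-H10 forms, and C10-H10 and C10-C8 break. O11-C10 rises to a double bond, and the drawing shows that too. Each reaction has one bond that forms, two that break and one that rises to a double bond.

Next, read what carries those bonds. The starting compound of the first reaction is an aldehyde with two hydroxyl groups, five carbon atoms and three oxygen atoms in all. C1 carries a methyl group, a hydrogen, the formyl carbon C2 and the neighbouring carbon C7. Besides C1, C7 carries a hydroxyl group, a hydrogen and C3. C3 is a methylene end with the other hydroxyl group on it. Four labelled carbons thus sit in a row: C2, C1, C7, C3. C3-C2 joins the two ends of that row, and the two links that break are the outer ones, C1-C2 and C7-C3. The middle link is C7-C1. At the transition state the reacting atoms form a ring of four atoms. What comes out is an enol made of C1 and C7, with the methyl group on C1 and the hydroxyl group on C7. Beside it stands an aldehyde made of C2 and C3: C2 is still the formyl carbon, now bonded to C3, which keeps its hydroxyl group. The formyl group has changed its carbon partner, from C1 to C3. Every hydrogen of this reaction ends on the atom that held it at the start.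

The starting compound of the second reaction is an alcohol and a methyl ether in one chain, with five carbon atoms and two oxygen atoms in all. C10 is the branching carbon. It carries the oxygen O11 of the methoxy group, the methyl carbon C8, the hydrogen H10 and a two-carbon chain that ends in a hydroxyl group. C10-H10 and C10-C8 both run out from C10, and C8-H10 joins their two outer ends. H10 and C8 end up bonded to each other in methane. At the transition state three of the four named atoms form a ring, and a bond that changes lies outside it: O11-C10 is that bond. What remains of the starting compound is the chain with C10 doubly bonded to O11, a formal plus charge on O11 and a formal minus charge on C10. C10 ends with no hydrogen on it. The methyl group on O11 and the hydroxyl end of the chain come through with all their bonds as they were.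

Now lay the two drawings next to each other. Both start from an open chain with a hydroxyl group at its end and a methyl group on a branching carbon, and neither holds a ring. In both, the bond that forms joins atoms that are not neighbours at the start. The drawn charges part them: the first reaction ends in neutral products, the second in a chain with a formal plus and a formal minus. The four bonds that change in the first reaction all join carbon to carbon. In the second reaction a carbon-oxygen bond is among the four, and the hydrogen H10 stands in two of them.

Seen as a pair, one or more of the bonds that form or break in the second reaction end at a hydrogen atom, in the first reaction none does; both start from one molecule and end as more than one; the two are paired because their electronic barriers lie within 5.0 kcal/mol, their heavy atoms within three, they share no molecule and are not of one class.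

The enol and the aldehyde on one side, methane and the charged chain on the other, are what each path reaches from its starting compound.

The level is ωB97M-V/def2-TZVP on geometries from B3LYP-D3(BJ)/def2-SVP in the gas phase throughout; each barrier is counted from the minimum at the reactant end of the path. A frequency calculation at B3LYP-D3(BJ)/def2-SVP gives the zero-point and thermal terms; the temperature is 298.15 K.

The barrier of the first reaction, kind by kind, in kcal/mol: 83.8 (electronic energy), 80.8 (with zero-point energy), 80.6 (enthalpy), 81.4 (free energy, harmonic, 1 atm), 81.2 (free energy, low modes after Grimme, 1 M).

The second reaction's barrier in kcal/mol: electronic energy 88.1; with zero-point energy 82.7; enthalpy 83.3; free energy (harmonic, 1 atm) 82.0; free energy (low modes after Grimme, 1 M) 81.9.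

A move of the standard state from 1 atm to 1 M changes neither free-energy barrier: one species goes in and one saddle point comes out in each reaction. The low modes' treatment after Grimme moves the first reaction's barrier by -0.2 and the second's by -0.1 kcal/mol in the last step, apart from the standard state.

The second reaction's barrier is the higher by 4.3 kcal/mol in electronic energy; in free energy (low modes after Grimme, 1 M) no more than 1.0 kcal/mol lies between the two. Zero-point energy gives +2.4, the step to enthalpy -0.8, the step to free energy +2.1 and the last step -0.1 kcal/mol to the first reaction's barrier less the second's: in sum +3.6 kcal/mol, from -4.3 kcal/mol in electronic energy to -0.7 kcal/mol in free energy (low modes after Grimme, 1 M); a plus raises the first reaction's barrier against the second's. The largest of the four parts is that of zero-point energy; in 81 of every 100 pairs of this kind (a hydrogen at the changing bonds in one reaction alone; both from one molecule to more than one) chosen as this one is, computed alike, in which one step leads at all, the same step leads; what zero-point energy gives, the step to enthalpy takes back in part. With zero-point energy the second reaction's barrier changes by -5.4 and the first reaction's by -3.0 kcal/mol: the lower step is the second reaction's.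

C10-H10 sits at the branching carbon of the second reaction's chain, the carbon that also holds O11 and C8.

The drawings show ten bonds to hydrogen at the start of the first reaction and twelve at the start of the second. Above 2,500 cm-1 the first reaction has ten modes in the reactant and ten at the saddle point, the second twelve and eleven; in both the first count equals the number of bonds to hydrogen atoms; C10-H10, the one bond to hydrogen that breaks in the second reaction, stands beside one such mode that is missing at its saddle point; the first reaction has no bond to hydrogen that breaks and keeps every such mode. The modes above 2,500 cm-1 move the first reaction's barrier by -0.4 and the second's by -3.8 kcal/mol: the second reaction's part is the lower; all other modes together move the first's by -2.6 and the second's by -1.6 kcal/mol. In this pair, as in 82 of 100 of its kind, the lower zero-point step is that of the reaction with a hydrogen among the atoms whose bonds form or break; here every pair of the kind is counted, whichever step leads, and only the two zero-point steps are compared.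

Stretches of bonds to hydrogen make up the modes above 2,500 cm-1; the second reaction's saddle point has one such stretch fewer than the reactant, that of the bond to hydrogen that breaks, and that stretch's zero-point energy comes off the barrier; the modes above 2,500 cm-1 put 3.4 kcal/mol between the two zero-point steps, and all other modes together close 1.0 kcal/mol of that gap again.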